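Which bonds are made and broken in `C[Si](C)(C)[C:12]1=[CH:4][CH2:11][CH2:1][CH:3]=[CH:8]1.Cl[C:10]#[CH:13]>>C[Si](C)(C)[c:12]1[cH:4][cH:11][cH:1][cH:3][cH:8]1.Cl[CH:10]=[CH2:13]`, and how high is the barrier of this step?

The step drawn here, read from left to right, is a transfer of two hydrogens from a cyclohexadiene to an alkyne, drawn as one step.

The bonds to be made are H11-C13 and H1-C10; the bonds to be broken are H11-C11 and C1-H1. The cyclohexadiene `C[Si](C)(C)[C:12]1=[CH:4][CH2:11][CH2:1][CH:3]=[CH:8]1` is a six-membered carbon ring of C12, C4, C11, C1, C3 and C8, with double bonds drawn at C12-C4 and C3-C8 and a single bond at C8-C12 between them. C12 carries the trimethylsilyl group, and C4, C3 and C8 carry one hydrogen each. C11 and C1 are bonded to each other and are saturated: each carries two hydrogens, H11 being one of those on C11 and H1 one of those on C1. The alkyne `[CH:13]#[C:10]Cl` has a triple bond at C13-C10, with chlorine on C10 and one hydrogen on C13. In the ring, C11-C1, C11-C4, C1-C3 and C8-C12 gain double-bond character, while C12-C4 and C3-C8 lose some of theirs. New in the products are a benzene ring, `C[Si](C)(C)[c:12]1[cH:4][cH:11][cH:1][cH:3][cH:8]1`, with the trimethylsilyl group on C12 and one hydrogen on each of the other five ring carbons, and chloroethene, `[CH2:13]=[CH:10]Cl`, with a double bond at C13-C10, chlorine and the former H1 on C10, and H11 beside the hydrogen already on C13.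

In this class two molecules meet at the saddle point; level, geometries and harmonic frequencies: B3LYP-D3(BJ)/def2-SVP; ideal gases, 298.15 K, 1 atm each; barriers count from the separated molecules. Zero-point energy, thermal enthalpy and entropy all change on the way up; the first two changes, and minus the temperature times the third, make the electronic barrier a free energy of activation. This step's barrier goes from 21.7 kcal/mol in electronic energy to 29.4 kcal/mol in free energy: by +7.7 kcal/mol. Taken alone the entropy term amounts to +11.0 kcal/mol; joining two freely moving molecules into one unit at the saddle point trades translation and rotation for vibration. The median of the corrections over 46 counted steps of this class is +7.6 kcal/mol; between +7.1 kcal/mol and +9.1 kcal/mol lie four of five; the step told here lies inside that range. On a further step of the class add 7.6 kcal/mol to the electronic barrier and keep a margin of 1.5 kcal/mol: that held in at least four of five counted steps. Applied here the rule yields 29.3 kcal/mol, the calculation 29.4 kcal/mol; that leaves 0.1 kcal/mol, which is inside the margin. This step's electronic barrier is better taken from ωB97M-V/def2-TZVP, which on the same geometries gives 32.6 kcal/mol.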